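Let us put `C=[C:8]([O:9]C)/[CH:3]=[CH:2]/N>>C=[C:8]=[CH:3][C@H:2](N)[O:9]C` on the board and read the groups off the drawing. The reactant `C=[C:8](/[CH:3]=[CH:2]/N)[O:9]C` is a chain of four carbons with two double bonds. C8 carries the methoxy group through O9 and also a terminal methylene end. C3 is the plain link in the middle. C2 sits at the other end and bears the amino group. In the product `C=[C:8]=[CH:3][C@H:2](N)[O:9]C` the methoxy oxygen stands on C2, next to the nitrogen, and C8 has become the central carbon of an allene.

So the bookkeeping is short. C2-O9 forms. C8-O9 breaks. C3-C2 drops to a single bond, and C8-C3 rises to a double bond. The reacting atoms C8, C3, C2 and O9 close a ring of four atoms at the transition state, with the oxygen passing from one end of the three-carbon unit to the other.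

What would one expect from the structures alone? The forecaster reasoned that a shift through so small a ring should be costly as a purely covalent event. It reasoned that the oxygen would instead leave with its electron pair, and that the three carbons would take up positive charge. The amino group was expected to support that charge at C2, and the lone pairs on oxygen were expected to bridge both carbons. Even so, the forecaster thought that separating charge without any medium around it would stay expensive, and that the product should offer no strong driving force. The barrier was therefore expected to be high. The forecaster argued that the oxygen would have to loosen from C8 to reach C2, so the breaking should run before the forming. With an overall change guessed to be roughly thermoneutral, the transition state should be central. With no stable intermediate in sight, the forecaster pictured a continuous slide of the oxygen in a single stage.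

Now we walk the path. Two conventions go on the board before anything else: energies are given in electronic energy at B3LYP-D3(BJ)/def2-SVP in the gas phase, unless something else is named, and a barrier is counted from the minimum at the reactant end of the path. Also, charges are IAO charges and bond orders are Wiberg bond orders in the IAO basis.

We look at the oxygen close to the top, where it hangs between its two carbons: at 51% of the stretch of the path in which the bonds change the electronic energy at B3LYP-D3(BJ)/def2-SVP in the gas phase is 68.9 kcal/mol above the minimum at the reactant end of the path, with C2-O9 at 2.03 Å (bond order 0.34), C8-O9 at 1.90 Å (0.46). As for the top itself, the transition state lies at 54% of the stretch of the path in which the bonds change. The climb comes out as a barrier of 69.3 kcal/mol in electronic energy above the minimum at the reactant end of the path at B3LYP-D3(BJ)/def2-SVP in the gas phase. Beside it we write the second treatment on the same geometry, a barrier of 70.8 kcal/mol in electronic energy above the minimum at the reactant end of the path at ωB97M-V/def2-TZVP//B3LYP-D3(BJ)/def2-SVP in the gas phase. On the height, then, the blind forecast of 40.0 kcal/mol for the barrier in electronic energy above the minimum at the reactant end of the path at B3LYP-D3(BJ)/def2-SVP in the gas phase was 29.3 kcal/mol too low.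

Where on the path does the saddle point stand? The blind forecast that the transition state would be central holds: judged by how far the bond changes have come, the transition state is central.

Past the summit, we keep watching the same two contacts of O9 on the product side: at 76% of the stretch of the path in which the bonds change the electronic energy at B3LYP-D3(BJ)/def2-SVP in the gas phase is 57.0 kcal/mol above the minimum at the reactant end of the path, with C2-O9 at 1.78 Å (bond order 0.65), C8-O9 at 2.20 Å (0.11).

For the two carbon-oxygen bonds, C8-O9 is half changed at 47% of the stretch of the path in which the bonds change, and C2-O9 is half changed at 60% of that stretch. Now the sequence. The blind forecast that C8-O9 would change before C2-O9 along the path has the numbers leaning its way: they put C8-O9 ahead, though not by enough on every measure for a firm call.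

What remains is the form of the path as a whole, and here the forecast that the path would run in one stage holds: the path runs in one stage.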